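Looking at `CO/[CH:2]=[CH:6]/[CH:3]=[O:9].Clc1ccc([CH:1]=[CH2:5])cc1>>CO[C@@H:2]1[CH:6]=[CH:3][O:9][CH2:5][C@@H:1]1c1ccc(Cl)cc1`, the forecaster thought that the chain C2, C6, C3, O9 should serve as the oxygen-bearing diene and the chloroaryl alkene as its partner. As drawn, from left to right, this step is a hetero-Diels-Alder reaction of a heterodiene with an alkene. Partner A is `CO/[CH:2]=[CH:6]/[CH:3]=[O:9]`, which bears C2, C3, C6 and O9, and partner B is `[CH2:5]=[CH:1]c1ccc(Cl)cc1`, which bears C1 and C5.

What can be read from the drawing alone? C2 carries the methoxy group, C3 carries the oxygen O9, C1 carries the chloroaryl ring, and C5 is the bare methylene end. C2-C1 and O9-C5 are the two bonds that form, and the product holds a six-membered ring. C6-C3 rises to a double bond. C2-C6 drops to a single bond, C3-O9 drops to a single bond, and C1-C5 drops to a single bond. None of this says what the passage costs. Three things need knowing: the height of the barrier, the lengths of the forming bonds at the saddle point, and where that point stands on the path.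

How high, then? The forecaster reasoned that the methoxy group on C2 would push electron density toward the carbonyl oxygen. It judged that this would leave the diene ambiphilic rather than strongly electron-poor. It assumed that the chloroaryl group would be mildly withdrawing and the alkene a modest partner. The methoxy group was thought to help somewhat by weakening the internal pi bond of the diene. The forecaster concluded that the cycloaddition would be fairly demanding, and it guessed a figure for the barrier on that reasoning.

How long are the forming bonds at the saddle point? The forecaster expected C2-C1 to be long and O9-C5 to be the shorter of the two. It reasoned that the unsubstituted end C5 would be open to the oxygen. It also reasoned that the aryl ring would stabilise a partial positive charge developing on C1.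

Where does the saddle point stand? The forecaster reasoned that both forming bonds would remain long against their final lengths. It thought that the reactant pi systems would be only partly disrupted. It concluded that the transition state would be early.

Each of these claims now needs its number. Unless something else is named, barriers are counted from the separated molecules and given in electronic energy, in the gas phase, at ωB97M-V/def2-TZVP//B3LYP-D3(BJ)/def2-SVP. What lies between the two ends of the step? The calculation places a reaction energy of -21.8 kcal/mol at ωB97M-V/def2-TZVP//B3LYP-D3(BJ)/def2-SVP in the gas phase, in electronic energy, between the separate, relaxed molecules of the two sides there. That settles the balance of the step and leaves the climb open.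

Which pairing of frontier orbitals is the close one? The gap from the HOMO of partner B to the LUMO of partner A at B3LYP-D3(BJ)/def2-SVP, 4.9 eV, is smaller than the gap from the HOMO of partner A to the LUMO of partner B at B3LYP-D3(BJ)/def2-SVP, 5.4 eV. That still leaves the climb itself to be found. A first figure for it comes from the geometry level, a barrier of 19.4 kcal/mol at B3LYP-D3(BJ)/def2-SVP in the gas phase, in electronic energy, above the separated molecules. What is that figure made of? The 18.3 kcal/mol of electronic energy to distort partner A, the 14.4 kcal/mol of electronic energy to distort partner B and the electronic interaction energy of -13.3 kcal/mol between them add up to the barrier of 19.4 kcal/mol in electronic energy above the separated molecules at B3LYP-D3(BJ)/def2-SVP in the gas phase. Which partner pays the bigger bill? The electronic distortion energy of partner A at B3LYP-D3(BJ)/def2-SVP in the gas phase, 18.3 kcal/mol, is larger than that of partner B, 14.4 kcal/mol.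

For the height itself, the calculation arrives at a barrier of 25.2 kcal/mol at ωB97M-V/def2-TZVP//B3LYP-D3(BJ)/def2-SVP in the gas phase, in electronic energy, above the separated molecules. The blind forecast of 22.0 kcal/mol for the barrier in electronic energy above the separated molecules at ωB97M-V/def2-TZVP//B3LYP-D3(BJ)/def2-SVP in the gas phase came out 3.2 kcal/mol too low.

The lengths come next, and each needs a yardstick. For C2-C1 the yardstick is a C2-C1 distance of 1.57 Å at the product end of the path. The optimised saddle point has a C2-C1 distance of 2.16 Å at the transition state. The forecast of 2.30 Å for C2-C1 came out 0.14 Å too long, which counts as a hit. The carbon-oxygen bond shows an O9-C5 distance of 1.43 Å at the product end of the path. At the saddle point the structure has an O9-C5 distance of 1.83 Å at the transition state. The forecast of 2.02 Å for O9-C5 came out 0.19 Å too long.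

Distances alone do not place a saddle point on a path, and the remaining question calls for bond orders; charges are IAO charges and bond orders are Wiberg bond orders in the IAO basis, at B3LYP-D3(BJ)/def2-SVP. The bond order of O9-C5 at the transition state, 0.51, is larger than that of C2-C1, 0.39. What of the bonds that are drawn as changing inside partner A? The saddle point carries a C6-C3 bond order of 1.49 at the transition state, a C2-C6 bond order of 1.28 and a C3-O9 bond order of 1.36. Partner B has a C1-C5 bond order of 1.32.

Has charge moved between the partners? Partner A has taken up 0.06 e of charge at the transition state, and partner B has given up 0.06 e of charge at the transition state. Is there any stage to the path beyond the one saddle point? The path has a single stage, with a synchronicity of 0.87 at the transition state.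

How far have the forming bonds come? C2-C1 has made 42% of its change in bond order at the transition state, and O9-C5 has made 54% of its change in bond order. On average the two forming bonds stand at 48% of their change in bond order. The blind forecast that the transition state would be early does not hold: the saddle point is central.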